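What barrier and what reaction energy does the step `C[N:9]=[C:1]=[N:5]c1ccoc1.C[C:6](=[O:3])[OH:10]>>C/[N:9]=[C:1](/[NH:5]c1ccoc1)[O:3][C:6](C)=[O:10]` have at each level of theory applied to its saddle point?

N5-H10 and C1-O3 are the bonds to be made, and O10-H10 is the bond to be broken. H10 moves from O10 of the carboxylic acid to N5 of the carbodiimide, while O3, the carbonyl oxygen of the acid, attaches to C1, the carbon between N5 and N9. The drawn product also demands changes in bonds that stay in place: N5-C1 drops to a single bond, O3-C6 drops to a single bond, and C6-O10 rises to a double bond. The step drawn here, read from left to right, is an addition of a carboxylic acid to a carbodiimide over a ring of six, giving the O-acylisourea.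

The saddle point and the minima on both sides were optimised at B3LYP-D3(BJ)/def2-SVP, and every other level is a single point on those geometries. How high does the saddle point stand above the separated molecules at each level? What is the reaction energy at each, and what shift in the barrier separates each from the geometry's own level?

The level is B3LYP-D3(BJ)/def2-SVP in the gas phase and the energies are given in electronic energy, unless something else is named; a barrier is counted from the separated molecules. The calculation yields a barrier in electronic energy above the separated molecules at B3LYP-D3(BJ)/def2-SVP in the gas phase that comes to 2.3 kcal/mol. The two sides of the step are connected by a -20.2 kcal/mol reaction energy in electronic energy between the separate, relaxed molecules of the two sides at B3LYP-D3(BJ)/def2-SVP in the gas phase.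

The next two levels change the basis set alone. The first of them is B3LYP-D3(BJ)/6-31G(d). Its single points give a barrier in electronic energy above the separated molecules at B3LYP-D3(BJ)/6-31G(d)//B3LYP-D3(BJ)/def2-SVP in the gas phase that comes to 3.7 kcal/mol. For the step as a whole they have a -20.4 kcal/mol reaction energy in electronic energy between the separate, relaxed molecules of the two sides at B3LYP-D3(BJ)/6-31G(d)//B3LYP-D3(BJ)/def2-SVP in the gas phase. Set against B3LYP-D3(BJ)/def2-SVP, B3LYP-D3(BJ)/6-31G(d)//B3LYP-D3(BJ)/def2-SVP raises the barrier, counted from the separated molecules, by 1.4 kcal/mol, both in electronic energy in the gas phase.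

The second is B3LYP-D3(BJ)/def2-TZVP. On the optimised structures, this basis set brings a barrier in electronic energy above the separated molecules at B3LYP-D3(BJ)/def2-TZVP//B3LYP-D3(BJ)/def2-SVP in the gas phase that comes to 7.8 kcal/mol. The step then comes with a -13.3 kcal/mol reaction energy in electronic energy between the separate, relaxed molecules of the two sides at B3LYP-D3(BJ)/def2-TZVP//B3LYP-D3(BJ)/def2-SVP in the gas phase. Set against B3LYP-D3(BJ)/def2-SVP, B3LYP-D3(BJ)/def2-TZVP//B3LYP-D3(BJ)/def2-SVP raises the barrier, counted from the separated molecules, by 5.5 kcal/mol, both in electronic energy in the gas phase.

The remaining level changes the functional and keeps the basis set of the geometry's own level: ωB97X-D/def2-SVP. The computed saddle point lies at a barrier in electronic energy above the separated molecules at ωB97X-D/def2-SVP//B3LYP-D3(BJ)/def2-SVP in the gas phase that comes to 4.8 kcal/mol. The two sides are connected by a -22.0 kcal/mol reaction energy in electronic energy between the separate, relaxed molecules of the two sides at ωB97X-D/def2-SVP//B3LYP-D3(BJ)/def2-SVP in the gas phase. Set against B3LYP-D3(BJ)/def2-SVP, ωB97X-D/def2-SVP//B3LYP-D3(BJ)/def2-SVP raises the barrier, counted from the separated molecules, by 2.5 kcal/mol, both in electronic energy in the gas phase.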